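How do I work out which ring carbon the dimethylsilyl group moves to on this cyclopentadiene?

Start with the drawing, `C[SiH:4](C)[C@H:1]1[CH:6]=[CH:7][CH:2]=[C:9]1c1cc(F)cc(F)c1`. C1 is the one saturated ring carbon, and it carries one hydrogen and the dimethylsilyl group, whose silicon is labelled Si4. Its two ring neighbours are not alike. C6 is a plain methine with only a hydrogen on it, and C9 carries the difluorophenyl ring. The double bonds as drawn are C6-C7 and C2-C9. That gives silicon two possible destinations.

Path 1 is `C[SiH:4](C)[C@H:1]1[CH:6]=[CH:7][CH:2]=[C:9]1c1cc(F)cc(F)c1>>C[SiH:4](C)[C@@H:6]1[CH:1]=[C:9](c2cc(F)cc(F)c2)[CH:2]=[CH:7]1`. Here Si4-C6 forms and Si4-C1 breaks, C1-C9 and C7-C2 each rise to a double bond, and C6-C7 and C2-C9 each drop to a single bond.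

Path 2 is `C[SiH:4](C)[C@@H:1]1[CH:6]=[CH:7][CH:2]=[C:9]1c1cc(F)cc(F)c1>>C[SiH:4](C)[C@:9]1(c2cc(F)cc(F)c2)[CH:1]=[CH:6][CH:7]=[CH:2]1`. Here Si4-C9 forms and Si4-C1 breaks, C1-C6 and C2-C7 each rise to a double bond, and C9-C2 and C7-C6 each drop to a single bond. The reactants drawn for the two paths are mirror images, but either enantiomer can take either path. The product of path 2 has C9 bonded to silicon and to the aryl ring at once, and the product of path 1 has C9 in the double bond C1-C9 with the aryl ring on it.

What should one expect from these structures? The forecaster reasoned that silicon would reach an open methine on path 1. It expected the aryl ring to stay conjugated in that product. The forecaster argued that silicon arriving at C9 would meet a carbon already burdened by the aryl ring, and that the ring would have to twist out of the ring plane. It thought that this twist would raise the transition state of path 2 and leave its product less stable. The forecaster expected that path 1 would have the lower barrier. It also guessed a figure for the gap between the two barriers.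

A word on the energies: energies are given in electronic energy at ωB97M-V/def2-TZVP//B3LYP-D3(BJ)/def2-SVP in the gas phase, unless something else is named, and a barrier is counted from the reactant at its lowest located minimum. On the order of the two paths, the blind forecast that path 1 would have the lower barrier holds: the barrier in electronic energy above the reactant at its lowest located minimum at ωB97M-V/def2-TZVP//B3LYP-D3(BJ)/def2-SVP in the gas phase on path 1, 13.6 kcal/mol, is lower than that on path 2, 14.8 kcal/mol. The blind forecast of 3.0 kcal/mol for the gap by which path 1 would lie below the other, both barriers taken in electronic energy above the reactant at its lowest located minimum at ωB97M-V/def2-TZVP//B3LYP-D3(BJ)/def2-SVP in the gas phase, came out 1.8 kcal/mol too large, which counts as a hit. In the calculation, the barrier in electronic energy above the reactant at its lowest located minimum at ωB97M-V/def2-TZVP//B3LYP-D3(BJ)/def2-SVP in the gas phase of path 2 lies 1.2 kcal/mol above that of path 1, and path 1 is favoured over path 2, of the paths computed.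

Now to the transition states. Charges are IAO charges and bond orders are Wiberg bond orders in the IAO basis, at B3LYP-D3(BJ)/def2-SVP. The transition state is central in both paths. On path 1, Si4-C1 and Si4-C6 are about equally far along at the transition state of path 1. On path 2, Si4-C1 and Si4-C9 are about equally far along at the transition state of path 2. Setting the two saddle points side by side, the two paths are about the same in the mean share of their change in bond order that the two forming and breaking bonds have made, the charge on Si4, the charge on C1 and the synchronicity, all at the transition state.

The two paths part at the carbon that receives silicon. Path 1 carries a charge of -0.24 e on C6 at the transition state of path 1, and path 2 carries a charge of -0.10 e on C9 at the transition state of path 2.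

Now the two ends of each step. The reaction energy in electronic energy between the separate, relaxed molecules of the two sides at ωB97M-V/def2-TZVP//B3LYP-D3(BJ)/def2-SVP in the gas phase on path 1, 1.1 kcal/mol, is lower than that on path 2, 5.0 kcal/mol. Finally, the barrier in electronic energy above the reactant at its lowest located minimum at B3LYP-D3(BJ)/def2-SVP in the gas phase on path 2, 17.1 kcal/mol, is higher than that on path 1, 15.6 kcal/mol.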